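What happens to the atoms in this step, and what barrier does the calculation give for it?

Start with the groups on the reacting atoms in `C[CH:5]=[N+:8]=[N-:2].C/[N:4]=[CH:7]/CC(F)(F)F>>C[C@@H:5]1[N:8]=[N:2][N:4](C)[C@H:7]1CC(F)(F)F`. The step drawn here, read from left to right, is a 1,3-dipolar cycloaddition of a diazo compound to an imine. In the diazo compound `C[CH:5]=[N+:8]=[N-:2]`, C5 carries a methyl group and one hydrogen and is doubly bonded to N8, the central nitrogen with the formal positive charge; N2 is the terminal nitrogen, with the formal negative charge. In the imine `C/[N:4]=[CH:7]/CC(F)(F)F`, N4 carries a methyl group and is doubly bonded to C7. C7 carries one hydrogen and a methylene group, and that methylene group bears the trifluoromethyl group.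

Two bonds form: C5-C7 joins the two carbon ends of the reacting partners, and N2-N4 joins the terminal nitrogen of the diazo compound to the imine nitrogen. C5-N8 drops to a single bond, and C7-N4 drops to a single bond. The product `C[C@@H:5]1[N:8]=[N:2][N:4](C)[C@H:7]1CC(F)(F)F` holds a new five-membered ring with three adjacent nitrogens; N8 and N2 carry no formal charge, and C5 and C7 are now stereocentres.

Geometries from B3LYP-D3(BJ)/def2-SVP; on them electronic energies in the gas phase, barriers from the separated molecules. From B3LYP-D3(BJ)/def2-SVP to ωB97M-V/def2-TZVP this step's barrier goes from 12.8 kcal/mol to 16.5 kcal/mol: by +3.7 kcal/mol. Computed alike, 68 steps of its class show a median move of +3.1 kcal/mol; eight of ten of those steps lie between +2.0 kcal/mol and +4.2 kcal/mol: this step lies inside that span. Take what B3LYP-D3(BJ)/def2-SVP gives for the barrier of a next step computed alike, add the class's median, and the result estimates the ωB97M-V/def2-TZVP barrier within an allowance of 1.1 kcal/mol: of the steps counted, eight of ten or more bear that out. Taken as it is, this step's barrier at B3LYP-D3(BJ)/def2-SVP misses the one at ωB97M-V/def2-TZVP by 3.7 kcal/mol; the class's median added gives a sum of 15.9 kcal/mol, 0.6 kcal/mol away: within the allowance. The 68 steps counted include this step.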